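When people quote "the barrier" of this step, which number do they mean, given that several are in circulation?

Start with the bonds in `C[C:7]#[N+:5][O-:3].COc1ccc(S(=O)(=O)[C:9]#[N:6])cc1>>COc1ccc(S(=O)(=O)[c:9]2[o:3][n:5][c:7](C)[n:6]2)cc1`: C7-N6 and O3-C9 have to be made, and none has to be broken. C7 and N5 are joined by a triple bond in `CC#[N+][O-]`, and C9 and N6 by a triple bond in `COc1ccc(S(=O)(=O)C#N)cc1`. Both pairs remain bonded in the five-membered ring of `COc1ccc(S(=O)(=O)c2nc(C)no2)cc1`. The step drawn here, read from left to right, is a 1,3-dipolar cycloaddition of a nitrile oxide to a cyano group.

So, how high is the climb to the saddle point, and what happens to that height when the kind of energy, the level or the medium is changed? We need a reference point. The level is ωB97M-V/def2-TZVP//B3LYP-D3(BJ)/def2-SVP in the gas phase, the energies are given in electronic energy and a barrier is counted from the separated molecules, unless something else is named. On that footing, the step has a 9.7 kcal/mol barrier above the separated molecules, in electronic energy at ωB97M-V/def2-TZVP//B3LYP-D3(BJ)/def2-SVP in the gas phase.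

Now go through the kinds of energy one at a time. Zero-point energy is the next term, and with it the step has a 10.5 kcal/mol barrier above the separated molecules, in electronic energy with zero-point energy at ωB97M-V/def2-TZVP//B3LYP-D3(BJ)/def2-SVP in the gas phase. Enthalpy comes after that, and the calculation has a 10.0 kcal/mol barrier above the separated molecules, in enthalpy at ωB97M-V/def2-TZVP//B3LYP-D3(BJ)/def2-SVP in the gas phase.

The free energy of activation is the difference in Gibbs free energy between the saddle point and the starting molecules, at a stated temperature and standard state.

For free energy, the calculation arrives at a 21.8 kcal/mol barrier above the separated molecules, in free energy (harmonic, 1 atm) at ωB97M-V/def2-TZVP//B3LYP-D3(BJ)/def2-SVP in the gas phase. The treatment of the low modes brings a 22.9 kcal/mol barrier above the separated molecules, in free energy (low modes after Grimme, 1 atm) at ωB97M-V/def2-TZVP//B3LYP-D3(BJ)/def2-SVP in the gas phase. A change of standard state gives a 19.9 kcal/mol barrier above the separated molecules, in free energy (harmonic, 1 M) at ωB97M-V/def2-TZVP//B3LYP-D3(BJ)/def2-SVP in the gas phase. With the low modes treated as well, the step has a 21.0 kcal/mol barrier above the separated molecules, in free energy (low modes after Grimme, 1 M) at ωB97M-V/def2-TZVP//B3LYP-D3(BJ)/def2-SVP in the gas phase.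

Next, keep the geometries and change the level. The barrier in electronic energy above the separated molecules in the gas phase, always with the saddle point and the minima on both sides as optimised at B3LYP-D3(BJ)/def2-SVP, comes to 6.2 kcal/mol at B3LYP-D3(BJ)/def2-SVP, 10.3 kcal/mol at M06-2X/6-311+G(d,p), 9.3 kcal/mol at M06-2X/6-31G(d), 12.9 kcal/mol at M06-2X/def2-TZVP and 9.7 kcal/mol at ωB97M-V/def2-TZVP.

How far does each of these sit from the level of the geometry? To begin with, set against B3LYP-D3(BJ)/def2-SVP, M06-2X/6-31G(d)//B3LYP-D3(BJ)/def2-SVP raises the barrier, counted from the separated molecules, by 3.1 kcal/mol; both barriers are in electronic energy in the gas phase. Next, set against B3LYP-D3(BJ)/def2-SVP, M06-2X/6-311+G(d,p)//B3LYP-D3(BJ)/def2-SVP raises the barrier, counted from the separated molecules, by 4.1 kcal/mol; both barriers are in electronic energy in the gas phase. Then, set against B3LYP-D3(BJ)/def2-SVP, M06-2X/def2-TZVP//B3LYP-D3(BJ)/def2-SVP raises the barrier, counted from the separated molecules, by 6.7 kcal/mol; both barriers are in electronic energy in the gas phase.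

The medium is the last thing to vary. Take one solvent: going from the gas phase to a conductor-like polarizable continuum model of acetonitrile at B3LYP-D3(BJ)/def2-SVP, in electronic energy, raises the barrier, counted from the separated molecules, by 2.4 kcal/mol. With its second model, going from the gas phase to the SMD (solvation model based on density) continuum model of acetonitrile at B3LYP-D3(BJ)/def2-SVP, in electronic energy, raises the barrier, counted from the separated molecules, by 1.4 kcal/mol. For the other solvent, going from the gas phase to a conductor-like polarizable continuum model of toluene at B3LYP-D3(BJ)/def2-SVP, in electronic energy, raises the barrier, counted from the separated molecules, by 1.3 kcal/mol. With its second model, going from the gas phase to the SMD (solvation model based on density) continuum model of toluene at B3LYP-D3(BJ)/def2-SVP, in electronic energy, raises the barrier, counted from the separated molecules, by 1.1 kcal/mol.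

And where does the step lead? The path has a reaction energy of -47.4 kcal/mol between the minima at the two ends of the path, in electronic energy at B3LYP-D3(BJ)/def2-SVP in the gas phase. The step has a reaction energy of -54.3 kcal/mol between the minima at the two ends of the path, in electronic energy at ωB97M-V/def2-TZVP//B3LYP-D3(BJ)/def2-SVP in the gas phase.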